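`CC(=O)c1ccc([C:3](=O)[O:7]/[CH:8]=[CH:1]\[C:6](C)=[O:2])cc1>>CC(=O)c1ccc([C:3](=O)[O:2]/[C:6](C)=[CH:1]\[CH:8]=[O:7])cc1`

`CC(=O)OC[C:3](=O)[O:7]/[CH:8]=[CH:1]\[C:6](C)=[O:2]>>CC(=O)OC[C:3](=O)[O:2]/[C:6](C)=[CH:1]\[CH:8]=[O:7]`

The two reactions drawn here belong to one class: read from left to right, each is a 1,5-shift of an acyl group between the two oxygens of an enol ester of a 1,3-dicarbonyl compound.

The single change between the two structures is the group on C3: a 4-acetylphenyl group in the 4-acetylphenyl member, an acetoxymethyl group in the acetoxymethyl member. In the 4-acetylphenyl member, C3 is the carbonyl carbon of a benzoyl group whose ring bears an acetyl group at the para position. In the acetoxymethyl member, C3 is the carbonyl carbon of an acetoxyacetyl group, with its methylene carbon bonded to the oxygen of an acetate. The rest of the two reactants is identical: C3 is bonded to O7, O7 to C8, C8 by a double bond to C1, and C1 to the ketone carbon C6, which bears a methyl group and the carbonyl oxygen O2. Each reactant is an enol ester with C6 and O7 drawn cis across the C1-C8 double bond. In both reactions the O2-C3 bond forms and the O7-C3 bond breaks, so the acyl group passes from O7 to O2. C1-C8 drops to a single bond, C6-C1 rises to a double bond, C8-O7 rises to a double bond, and O2-C6 drops to a single bond. The varied group sits directly on C3, the atom shared by the forming and the breaking bond. Each product is again an enol ester of the same acyl group, now with O2 as the ester oxygen on C6, and with C8 and O7 forming an aldehyde group.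

Both levels are asked on one set of geometries, optimised at B3LYP-D3(BJ)/def2-SVP; two barriers that lie 1.0 kcal/mol or less apart count as too close to call; the barriers are told in electronic energy, in the gas phase; the two barriers have one kind of zero: the reactant at its lowest located minimum. For the 4-acetylphenyl member the barrier at B3LYP-D3(BJ)/def2-SVP is 18.9 kcal/mol, for the acetoxymethyl member it is 17.5 kcal/mol; between the two lies a gap of 1.4 kcal/mol, the acetoxymethyl member being the lower. The 4-acetylphenyl member comes to a barrier of 18.8 kcal/mol at B3LYP-D3(BJ)/def2-TZVP, the acetoxymethyl member to one of 17.2 kcal/mol: the acetoxymethyl member has the lower one, by 1.6 kcal/mol. The change from B3LYP-D3(BJ)/def2-SVP to B3LYP-D3(BJ)/def2-TZVP moves the 4-acetylphenyl member's barrier by -0.1 kcal/mol and the acetoxymethyl member's by -0.3 kcal/mol; the gap, the acetoxymethyl member's barrier less the 4-acetylphenyl member's, goes from -1.4 kcal/mol to -1.6 kcal/mol: a move of 0.2 kcal/mol. With 311 pairs of 235 reactions of this class counted, a gap moves by 0.3 kcal/mol in the median where a barrier moves by 0.3 kcal/mol (sizes alone), and by 0.7 kcal/mol or less in eight pairs of ten; where the gap is called at B3LYP-D3(BJ)/def2-SVP, in 175 pairs, the order holds at B3LYP-D3(BJ)/def2-TZVP in 144, turns in none and is too close to call in 31; this pair is among those counted. For a further pair of this class, the estimate of the gap at B3LYP-D3(BJ)/def2-TZVP is the gap at B3LYP-D3(BJ)/def2-SVP, to within 0.7 kcal/mol in eight cases of ten; the barriers themselves move no further in this class: 0.3 kcal/mol in the median against 0.3 kcal/mol; how true either level is lies outside these numbers. This pair's own move of the gap, 0.2 kcal/mol, lies within the 0.7 kcal/mol of eight in ten; the acetoxymethyl member has the lower barrier at B3LYP-D3(BJ)/def2-SVP and at B3LYP-D3(BJ)/def2-TZVP alike: the order holds.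

How often such an estimate holds was counted on some computed cases of the class; for further cases it may hold less often.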